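`N#C[C:4]1=[C:11](C#N)[C@@:8]2(c3ccncc3)[CH:7]=[CH:2][C@@H:9]1[CH2:5][CH2:1]2`

C8-C1 and C9-C5 are the two bonds that have to break in `N#C[C:4]1=[C:11](C#N)[C@@:8]2(c3ccncc3)[CH:7]=[CH:2][C@@H:9]1[CH2:5][CH2:1]2>>N#C[c:4]1[c:11](C#N)[c:8](-c2ccncc2)[cH:7][cH:2][cH:9]1.[CH2:5]=[CH2:1]`, and no pair of atoms that stand apart in the reactant has to be joined. As drawn, from left to right, this step is a retro-Diels-Alder loss of an alkene from a bicyclooctadiene to an arene.

Notes on the reactant: C8 and C9 are the bridgeheads, linked by three two-carbon bridges, and any two of these bridges close a six-membered ring with the bridgeheads. C11-C4 is the first bridge, double as drawn, with a cyano group on each carbon; C11 is bonded to C8 and C4 to C9. C7-C2 is the second, also double as drawn, with one hydrogen on each carbon; C7 is bonded to C8 and C2 to C9. C1-C5 is the third, a single bond between two methylene carbons; C1 is bonded to C8 and C5 to C9. C8 also carries a pyridine ring, attached through the ring carbon opposite the nitrogen, and C9 carries one hydrogen.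

The product side holds two molecules. One is ethene, built from C5 and C1, where C5-C1 rises to a double bond. The other is a benzene ring, running C4, C11, C8, C7, C2, C9 and back to C4. C8-C11, C8-C7, C4-C9 and C9-C2, all single in the reactant, gain double-bond character. C11-C4 and C2-C7, double in the reactant, become bonds of the benzene ring. C8 now has three neighbours, C11, C7 and the pyridine ring, and C9 has C4, C2 and its hydrogen.

The comparison is of electronic energies in the gas phase; a reaction energy is the difference between the separate, relaxed molecules of the two sides; one set of geometries, optimised at B3LYP-D3(BJ)/def2-SVP, serves both levels. This step's reaction energy is -9.0 kcal/mol at B3LYP/def2-SVP and -0.1 kcal/mol at B3LYP-D3(BJ)/def2-SVP: the reaction energy shifts by +8.9 kcal/mol. For this class (149 counted steps), the median shift is +8.0 kcal/mol, with eight of ten between +7.2 kcal/mol and +9.4 kcal/mol; this step is among those counted and lies inside that span. As to a further step of the class, the class's rule gives that step's reaction energy at B3LYP-D3(BJ)/def2-SVP as the one at B3LYP/def2-SVP plus 8.0 kcal/mol; 1.4 kcal/mol is the margin, as far as that span reaches from the median; what the margin covers is the shift's spread among the counted steps, not the error of either level. Worked on this step, -9.0 kcal/mol plus 8.0 kcal/mol makes -1.0 kcal/mol; the value computed at B3LYP-D3(BJ)/def2-SVP is -0.1 kcal/mol, 0.9 kcal/mol away, inside the margin. With the geometries unchanged, a better level, ωB97M-V/def2-TZVP, gives this step a reaction energy of +3.7 kcal/mol. In electronic energy the step is therefore uphill, not downhill.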